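The question is which bonds the step `CN(C)C(=O)[C@@H:4]1[CH2:5][CH2:9][C:2]1=O>>CN(C)C(=O)[CH:4]=[CH2:5].O=[C:2]=[CH2:9]` changes and what barrier it has. In `CN(C)C(=O)[C@@H:4]1[CH2:5][CH2:9][C:2]1=O` a dimethylamide group sits on C4, which also carries one hydrogen and is a stereocentre as drawn, and C2, the neighbour of C4 in the ring, is a ketone carbon with a double bond to oxygen. The step drawn here, read from left to right, is a [2+2] cycloreversion of a cyclobutanone to a ketene and an alkene. The ring of the reactant has four members: C4, C5, C9 and C2, with C2 bonded back to C4. C5 and C9 are methylene carbons and carry only hydrogen beyond the ring. Two ring bonds that lie opposite each other break: C9-C5 and C4-C2. C5-C4 rises to a double bond in the alkene `[CH2:5]=[CH:4]C(=O)N(C)C`, where C4 now bears the dimethylamide group and one hydrogen and is a stereocentre no longer, and C5 is a methylene end. C9-C2 rises to a double bond in the ketene `[CH2:9]=[C:2]=O`, where C2 now bears two double bonds, one to oxygen and one to the methylene carbon C9. Gas phase, electronic energies, barriers from the reactant at its lowest located minimum; the geometries come from B3LYP-D3(BJ)/def2-SVP. Between B3LYP/def2-SVP and B3LYP-D3(BJ)/def2-SVP this step's barrier moves by -0.9 kcal/mol: from 51.2 kcal/mol to 50.3 kcal/mol. The class's own record, 44 steps computed alike: a median move of -0.8 kcal/mol, eight of ten from -1.3 kcal/mol to -0.3 kcal/mol: this step lies inside that span. In eight of ten or more of these steps the class's median, added to the barrier at B3LYP/def2-SVP, gave the barrier at B3LYP-D3(BJ)/def2-SVP to within 0.5 kcal/mol: on a next step of the class computed alike allow for that much. Taken as it is, this step's barrier at B3LYP/def2-SVP misses the one at B3LYP-D3(BJ)/def2-SVP by 0.9 kcal/mol; with the median added it reads 50.4 kcal/mol and misses by 0.1 kcal/mol: within the allowance. The 44 steps counted include this step.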